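`CC(C)[CH2:9][C:2][O:3]C`

The bonds that have to be made and broken, H9-C2 and H9-C9, can be read straight off the reaction as drawn: `CC(C)[CH2:9][C:2][O:3]C>>CC(C)/[CH:9]=[CH:2]/[O:3]C`. As drawn, from left to right, this step is a 1,2-shift of hydrogen in a singlet carbene.

Go through it with me, atom by atom. What is the reactant? Start at C2, the carbene carbon. As drawn it has two neighbours, O3 and C9, and it carries no hydrogen. O3 bears a methyl group, so C2 carries a methoxy group. Now look at C9. It is a methylene carbon with two hydrogens, H9 and one other, and it is bonded to C2 and to the branching carbon of an isopropyl group. So the chain runs from the methoxy group through C2 and C9 to the isopropyl group.

What is the product? It is an alkene, with a double bond between C9 and C2. Count the neighbours again and you find that C2 has three: O3, C9 and the former H9. C9 has three as well: C2, the isopropyl group and the one remaining hydrogen.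

Where has the hydrogen gone? H9 starts on C9 and ends on C2, the carbon right next to it. So H9-C2 forms and H9-C9 breaks, and one hydrogen passes from one carbon to its neighbour. You can see what this does to the carbon skeleton: C9-C2 is single in the reactant and double in the product, so C9-C2 rises to a double bond. And O3-C2? You will find it drawn single on both sides, and the methoxy group stays on C2 throughout the step.

What else sits at the reacting atoms? The isopropyl group stands on C9, and the methyl group stands on O3. Neither group has a bond that changes as drawn. Neither structure contains a ring, and neither carries a formal charge. That leaves four named atoms for you to keep in view: C9 with its isopropyl group, C2 with its methoxy group, O3 between C2 and the methyl group, and the former H9, the hydrogen that moves.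

Energies are electronic, at B3LYP-D3(BJ)/def2-SVP in the gas phase, counted from the minimum at the reactant end of the path; how far a bond has come means the share made of its change in Wiberg bond order between the path's two ends. 20.7 kcal/mol is the barrier, -50.3 kcal/mol the reaction energy. The saddle point in numbers: H9-C2 1.31 Å (bond order 0.47) and H9-C9 1.34 Å (bond order 0.44). At the saddle point the two forming and breaking bonds have come 51% of their way on the mean; its class, 74 steps computed alike, has a median of 48%, with eight of ten from 38% to 52%: this step lies at the upper edge of that span, within a point of its end. Halved at the median of their reaction energies, -53.6 kcal/mol, these steps show a median of 44% at the saddle points of the more downhill half and of 51% in the other half: in this class the bonds have come less far at the saddle points of the more downhill steps; this step is of the less downhill half. Three classes, computed alike and ordered by their median reaction energies, each with that median and, behind it, the median of how far the bonds have come at its saddle points: this step's class, 74 steps: -53.6 kcal/mol, 48%; an electrocyclic ring opening of a cyclobutene, 210 steps: -9.5 kcal/mol, 45%; a four-centre elimination of a hydrogen halide, 30 steps: +14.2 kcal/mol, 50%. Within 10 points of the median of this step's class: there lie eight of ten or more of its steps, and so much a next step of the class has to allow for; less far the more downhill that next step is.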